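Let us put the two imides side by side, `C[C:3](=[O:4])[NH:7][CH:8]=O` and `C[C:3](=[O:4])[N:7](C)[CH:8]=O`, and read what sits where. N7 stands between two carbonyl carbons, the acetyl carbon C3 and the formyl carbon C8. O4 is the acetyl oxygen on C3. In the step we care about, `C[C:3](=[O:4])[NH:7][CH:8]=O>>[H]/[N:7]=[C:3](\C)[O:4][CH:8]=O`, the formyl group moves from nitrogen to oxygen. O4-C8 forms. N7-C8 breaks. The reacting atoms C3, O4, C8 and N7 close a ring of four atoms at the transition state. The one thing we vary is the group on N7, hydrogen or methyl, and N7 is an atom that gives up a bond in this step.

What would one expect from the drawings alone? The forecaster reasoned that a methyl group held between two carbonyl groups should leave the starting imide at a raised energy, and that a barrier counted from there would shrink. It reasoned also that the nitrogen would be turning into an imine nitrogen at the transition state, and that an alkyl group there should stabilise it where a hydrogen would offer nothing. The forecaster thought that the oxygen end of the ring should be the same in both members. It expected the methyl nitrogen to be a somewhat poorer leaving partner for C8, but it judged that this would weigh less than the other two effects.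

Now we need energies, and a convention for them: unless something else is named, an energy here is an electronic energy at ωB97M-V/def2-TZVP on geometries from B3LYP-D3(BJ)/def2-SVP in the gas phase, and a barrier is counted from the minimum at the reactant end of the path. At this level of theory, the barrier of the methyl member lies 1.1 kcal/mol below that of the hydrogen member. On the direction, the forecast that the methyl member would have the lower barrier holds: the barrier for the methyl member, 39.9 kcal/mol, is lower than that for the hydrogen member, 41.0 kcal/mol. On the size, the forecast of 2.0 kcal/mol for the gap by which the methyl member would lie below the other came out 0.9 kcal/mol too large, which counts as a hit.

Next we look into each transition state, and for that bond orders are Wiberg bond orders in the IAO basis and charges are IAO charges, at B3LYP-D3(BJ)/def2-SVP. The varied group stands on N7. N7-C8 is the bond we ask about at the start, and the calculation gives that the share of its change in bond order that N7-C8 has made at the transition state of the hydrogen member, 58%, and that at the transition state of the methyl member, 58%, are about the same. For the new bond across the ring, this level gives that the share of its change in bond order that O4-C8 has made at the transition state of the hydrogen member, 50%, and the share of its change in bond order that C8-O4 has made at the transition state of the methyl member, 53%, are about the same. As to where the saddle point lies on the path, the transition state is central in both members.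

Then the charges, going round the ring. At C8 the calculation gives that the charge on C8 at the transition state of the hydrogen member, 0.38 e, and that at the transition state of the methyl member, 0.38 e, are about the same, and at O4 that the charge on O4 at the transition state of the hydrogen member, -0.42 e, and that at the transition state of the methyl member, -0.42 e, are about the same. At N7 itself, this level gives that the charge on N7 at the transition state of the methyl member, -0.26 e, is more positive than that at the transition state of the hydrogen member, -0.43 e.

Which charge comes with the lower barrier in this pair?

In this pair the lower barrier in electronic energy above the minimum at the reactant end of the path at ωB97M-V/def2-TZVP//B3LYP-D3(BJ)/def2-SVP in the gas phase goes with the more positive charge on N7 at the transition state.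

Now the reaction energies.

In this pair the lower barrier goes with the higher reaction energy between the minima at the two ends of the path.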